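`CC(C)(C#N)[CH2:6][OH:8]`

Four reacting atoms, H8, O8, C6 and H6, make up the ring at the saddle point of the step `CC(C)(C#N)[CH2:6][OH:8]>>CC(C)(C#N)[CH:6]=[O:8].[H][H]`. This step is classed by the bonds that change in it: a hydrogen-hydrogen bond forms, a carbon-hydrogen bond breaks, a hydrogen-oxygen bond breaks and a carbon-oxygen single bond becomes a double bond; the other members are steps that start from one molecule, taken from two public data sets and computed anew, that share this pattern. Of a structure only the changing bonds, and which of them have an atom in common, decide on membership; 9 non-hydrogen atoms is the largest member's size. The reactant is a primary alcohol of seven non-hydrogen atoms, and every atom in it is formally neutral. O8 carries H8 and is singly bonded to C6, a methylene carbon. C6 carries H6, a second hydrogen without a label, and a quaternary carbon. That quaternary carbon bears two methyl groups and a cyano group and has no hydrogen of its own. The triple bond of the cyano group is the one multiple bond in the reactant. H6 and H8 stand on directly bonded atoms, with three bonds between them. Two bonds break in the step: C6-H6 breaks at the carbon end and O8-H8 breaks at the oxygen end. H6-H8 forms, and this one new bond makes a separate molecule, `[H][H]`, molecular hydrogen. C6-O8 rises to a double bond. The other product is the aldehyde `CC(C)(C#N)[CH:6]=[O:8]`: its new carbonyl group has O8 bonded to C6 alone, and C6 bears O8, the unnamed hydrogen and the quaternary carbon. In this class one molecule passes through the saddle point; its barriers here are measured from the minimum at the reactant end of the path, at B3LYP-D3(BJ)/def2-SVP, on that level's own geometries and harmonic frequencies, the gas ideal at 1 atm, 298.15 K. Zero-point energy, thermal enthalpy and entropy all change on the way up; the first two changes, and minus the temperature times the third, make the electronic barrier a free energy of activation. A correction of -5.7 kcal/mol leads from this step's barrier of 88.5 kcal/mol in electronic energy to 82.8 kcal/mol in free energy. Among 102 steps of this class the correction runs from -6.9 kcal/mol to -5.4 kcal/mol in four cases of five, with -5.9 kcal/mol as its median; the step told here lies inside that range. The rule to carry over: electronic barrier less 5.9 kcal/mol gives the barrier in free energy, within 1.0 kcal/mol for at least four in five counted steps. Here: 82.6 kcal/mol with the median correction, 82.8 kcal/mol by the calculation: 0.2 kcal/mol apart, inside the margin.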